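What can be read off the drawings before any number is asked for? The acid `C[C:1](=O)[OH:8]` carries a methyl group, a carbonyl oxygen and the hydroxyl oxygen O8 on its acyl carbon C1. The nitrile `C[C:7]#[N:5]` carries a methyl group on C7, and C7 is triply bonded to N5. The same two molecules stand at the head of three channels.

Which bonds does each channel change? In channel 1, with the product `C/[C:7](=[N:5]/[C:1](C)=O)[OH:8]`, C1-N5 forms, O8-C7 forms and C1-O8 breaks, and the reacting atoms make a ring of four. In channel 3 the labelled acid is `O=[C:1]([OH:8])[CH3:2]` and the products are `C[C:7](=[NH:5])[CH3:2]` and `O=[C:1]=[O:8]`. There C2-C7 forms, H8-N5 forms, C2-C1 breaks and O8-H8 breaks, in a ring of six atoms. In channel 2, with the product `C/[C:7](=[N:5]/[OH:8])[C:1](C)=O`, C1-C7 forms, O8-N5 forms and C1-O8 breaks, again in a ring of four.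

What would one make of this fork from the structures alone? The forecaster reasoned that channel 1 joins a nucleophilic oxygen to an electrophilic carbon, and it expected the smallest barrier there. The forecaster thought that channel 2 reverses this polarity, that it must join two electrophilic carbons and pay for a weak bond between oxygen and nitrogen, and that it should come second. The forecaster argued that a methyl group is a poor migrating group, and it expected the cleavage of a strong bond between two carbons to put channel 3 above both additions.

How far has each bond come at the saddle point? A measure is needed: bond orders are Wiberg bond orders in the IAO basis, at B3LYP-D3(BJ)/def2-SVP on the data set's geometries. For channel 1 the calculation gives three shares: C1-N5 has made 37% of its change in bond order at the transition state of channel 1, O8-C7 has made 35% of its change in bond order, and C1-O8 has made 58% of its change in bond order. On the breaking bond against one of the forming ones: C1-O8 is further along than C1-N5 at the transition state of channel 1.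

What of the six-membered ring? For the two bonds to hydrogen the calculation gives this: O8-H8 has made 84% of its change in bond order at the transition state of channel 3, and H8-N5 has made 80% of its change in bond order. For the two bonds to the methyl carbon: C2-C7 has made 32% of its change in bond order, and C2-C1 has made 44% of its change in bond order. Setting hydrogen against methyl: at the transition state of channel 3, O8-H8 is further along than C2-C7.

And the other four-membered ring? The calculation finds that C1-C7 has made 69% of its change in bond order at the transition state of channel 2, that O8-N5 has made 44% of its change in bond order, and that C1-O8 has made 50% of its change in bond order. On the new bond between the carbons: at the transition state of channel 2, O8-N5 is less advanced than C1-C7.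

How evenly do the bonds change in each case? The calculation puts the channels in rising order of the synchronicity at the transition state: channel 3, 0.75; channel 1, 0.83, and channel 2, 0.86, about the same. On the position of the saddle points: the transition state is central in all three channels.

Now the heights, and a convention has to be fixed beforehand: the level is B3LYP-D3/TZVP in the gas phase and the energies are given in electronic energy, unless something else is named; a barrier is counted from the separate reactants, each as the data set optimised it on its own. The energies are the RGD1 data set's own, at B3LYP-D3/TZVP; the set assigned each saddle point to its reaction with a trained classifier and reports no path followed from any of them at a DFT level; bond orders and charges are ours, at B3LYP-D3(BJ)/def2-SVP on the data set's geometries.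

On the ranking of the three barriers: the blind forecast that the barriers would rise in the order channel 1, channel 2 and channel 3 does not hold: in rising order of the barrier in electronic energy at B3LYP-D3/TZVP in the gas phase (above the separate reactants, each as the data set optimised it on its own): channel 1, 50.7 kcal/mol; channel 3, 61.6 kcal/mol; channel 2, 80.2 kcal/mol.

How wide is the gap between channel 1 and channel 3? The calculation finds that the barrier in electronic energy at B3LYP-D3/TZVP in the gas phase (above the separate reactants, each as the data set optimised it on its own) of channel 3 lies 10.9 kcal/mol above that of channel 1. For channel 2 it finds that the barrier in electronic energy at B3LYP-D3/TZVP in the gas phase (above the separate reactants, each as the data set optimised it on its own) of channel 2 lies 29.5 kcal/mol above that of channel 1.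

Does the reaction energy go along with the barrier here? Among the three channels, in two of the three pairs that differ in both, the lower barrier in electronic energy at B3LYP-D3/TZVP in the gas phase goes with the lower reaction energy, in the other one with the higher: the two do not go one way together. The three reaction energies stand in rising order of the reaction energy in electronic energy at B3LYP-D3/TZVP in the gas phase (between the molecules of the two sides, each as the data set optimised it on its own): channel 3, -16.4 kcal/mol; channel 1, -14.1 kcal/mol; channel 2, 36.5 kcal/mol.

What remains is the verdict on the fork: channel 1 is favoured over channel 3, of the channels that the data set holds from this reactant.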